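`C[C:1]#[N+:2][CH2-:5].C[N:4]=[CH2:7]`

Bonds to make and break, by label: C1-C7 and C5-N4 form in `C[C:1]#[N+:2][CH2-:5].C[N:4]=[CH2:7]>>C[C:1]1=[N:2][CH2:5][N:4](C)[CH2:7]1`. The step drawn here, read from left to right, is a 1,3-dipolar cycloaddition of a nitrile ylide to an imine. None breaks outright. The ylide has C1, bearing a methyl group, triple-bonded to N2, which carries the positive formal charge and is joined to C5, a methylene carbon with the negative formal charge. The imine has N4, bearing a methyl group, double-bonded to C7, a methylene carbon. C7-N4 drops to a single bond, and the triple bond between C1 and N2 is drawn as a double bond in the product `CC1=NCN(C)C1`. Both formal charges are gone there. The product's ring has five members, three carbons and two nitrogens. One level serves throughout, B3LYP-D3(BJ)/def2-SVP, and the energies are electronic; every structure stays as optimised in the gas phase; a solvent model changes the energy alone; barriers are heights above the separated molecules. This step's barrier is 2.8 kcal/mol in the gas phase and 3.5 kcal/mol in a conductor-like polarizable continuum model of toluene; the shift with the change of medium is +0.7 kcal/mol. Among the steps counted for the class, 31 in all, a median shift of +0.9 kcal/mol is found, and a span of +0.4 kcal/mol to +1.6 kcal/mol for eight of ten; this step, itself counted, lies within that span. Should a further step of the class come up, the estimate of the barrier in the conductor-like model of toluene is the value in the gas phase plus 0.9 kcal/mol, in most cases within 0.7 kcal/mol, the span's greatest distance from the median; the margin tells how well the one medium's barrier can stand in for the other's, nothing on the continuum model's accuracy; the margin of this class is larger than half of its median shift (0.7 kcal/mol against 0.9 kcal/mol): in eight of ten counted steps the barrier shifts the same way, by +0.4 kcal/mol at one end and +1.6 kcal/mol at the other, so the class gives the direction and not the size. With this step's own numbers the rule reads 2.8 kcal/mol plus 0.9 kcal/mol, or 3.7 kcal/mol; the barrier computed in the conductor-like model of toluene is 3.5 kcal/mol, so that 0.2 kcal/mol lies between the two, inside the margin; the barrier in the gas phase, left as it is, lies 0.7 kcal/mol from the value computed in the conductor-like model of toluene.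

How often such an estimate holds was counted on some computed cases of the class; for further cases it may hold less often.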